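`O=c1o[cH:1][cH:4][cH:5][cH:7]1.C1CC1[CH:3]=[CH2:9]>>O=C1O[C@H:1]2[CH:4]=[CH:5][C@@H:7]1[CH2:9][C@H:3]2C1CC1`

`O=c1o[cH:1][cH:4][cH:5][cH:7]1.CC(=O)N(C)[CH:3]=[CH2:9]>>CC(=O)N(C)[C@@H:3]1[C@@H:1]2OC(=O)[C@@H:7]([CH:5]=[CH:4]2)[CH2:9]1`

Taken from left to right as drawn, each of the two reactions is a Diels-Alder reaction of a 2-pyrone with an alkene.

Both reactions start from the same pyrone: in the cyclopropyl member and in the acetyl(methyl)amino member alike, the left-hand side holds this ring and, as a separate molecule, an alkene whose carbon C9 is a methylene end and whose carbon C3 bears one group. The right-hand side of each member is one bridged bicyclic molecule. Two bonds form, C7-C9 and C1-C3, and neither stands on the left-hand side. No bond is lost outright. C4-C1 drops to a single bond, C7-C5 drops to a single bond, C9-C3 drops to a single bond, and C5-C4 rises to a double bond. The one group that is changed is the substituent on C3: a cyclopropyl ring, joined through one of its carbons, in the cyclopropyl member; a nitrogen bearing a methyl and an acetyl group, joined through that nitrogen, in the acetyl(methyl)amino member. On both sides this group stands directly on an atom whose bonds change. On the left-hand side C3 carries it at the alkene carbon next to C9; on the right-hand side the group stands next to both C1 and C9.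

Two reaction energies within 1.0 kcal/mol of each other are too close to call; otherwise the more negative one is named as the lower; only the medium changes; the reaction energies stay electronic and at B3LYP-D3(BJ)/def2-SVP; in the solvent model no structure is relaxed again: reactants and products stand as optimised in the gas phase; a reaction energy is, for both members, the difference between the separate, relaxed molecules of the two sides, left-hand side subtracted from right-hand side.

Taken in the gas phase, the reaction energy is -25.5 kcal/mol in the cyclopropyl member's case and -20.6 kcal/mol in the acetyl(methyl)amino member's, so that the cyclopropyl member lies 4.9 kcal/mol lower.

In a conductor-like polarizable continuum model of acetonitrile the cyclopropyl member shows a reaction energy of -24.5 kcal/mol, the acetyl(methyl)amino member one of -19.5 kcal/mol: the cyclopropyl member is lower in reaction energy by 5.0 kcal/mol.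

The difference, the acetyl(methyl)amino member's reaction energy less the cyclopropyl member's, is what a formal exchange would cost or give: the acetyl(methyl)amino member's reaction forwards together with the cyclopropyl member's backwards.

Between the gas phase and the conductor-like model of acetonitrile the shifts in reaction energy are +1.0 kcal/mol for the cyclopropyl member, +1.1 kcal/mol for the acetyl(methyl)amino member; with its sign, the difference is +4.9 kcal/mol before and +5.0 kcal/mol after the change, 0.1 kcal/mol apart.

For this class the count runs over 168 pairs, which draw on 123 reactions: one reaction energy shifts by 0.9 kcal/mol and a pair's difference by 0.4 kcal/mol (median sizes); in eight pairs out of ten the difference changes by 0.8 kcal/mol at most; a lower member can be named in the gas phase in 118 pairs: in the conductor-like model of acetonitrile the same member is lower in 110, the other in none, and the call is too close in 8; this pair was itself counted for the class.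

For a pair of the class that was not counted, estimate the difference in the conductor-like model of acetonitrile by the one in the gas phase; eight times out of ten the two lie within 0.8 kcal/mol; of the 118 ranked pairs the ranking survives in 110; a difference changes by 0.4 kcal/mol in the median, a reaction energy on its own shifts by 0.9 kcal/mol: at least twice as much; what is measured is the change of medium, not the error of the continuum model.

This pair: a change of 0.1 kcal/mol in the difference, within the 0.8 kcal/mol that covers eight pairs in ten; the cyclopropyl member stays the lower member, in the gas phase and in the conductor-like model of acetonitrile.

How often such an estimate holds was counted on some computed cases of the class; for further cases it may hold less often.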